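Which bonds have to be made and broken in `C[Si](C)(C)C[CH2:5][C:2][O:8]C>>C[Si](C)(C)C/[CH:5]=[CH:2]/[O:8]C`?

H5-C2 is the bond to make, and H5-C5 is the bond to break. The step drawn here, read from left to right, is a 1,2-shift of hydrogen in a singlet carbene. On the left stands the carbene, a neutral molecule: C2 has two neighbours, C5 and the methoxy oxygen O8, and carries no hydrogen. C5 is a methylene carbon that holds H5, a second hydrogen, C2 and one further methylene carbon, and that neighbour is bonded to the silicon of a trimethylsilyl group. On the right stands an enol ether, an isomer of the carbene. C2 now holds the former H5 and O8, while C5 holds its second hydrogen and the carbon that bears silicon. C5-C2 rises to a double bond. It is drawn with the E configuration: the methoxy group on C2 and the silylmethyl group on C5 stand on opposite sides of it.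

Each reaction energy is taken between the reactant and the product, each at its lowest located minimum; the geometries come from B3LYP-D3(BJ)/def2-SVP and stay the same at both levels; the comparison is of electronic energies in the gas phase.

This step's reaction energy reads -51.5 kcal/mol at B3LYP-D3(BJ)/def2-SVP and -47.7 kcal/mol at ωB97M-V/def2-TZVP; that is a shift of +3.8 kcal/mol.

Within the class, over 117 counted steps, the median shift is +3.7 kcal/mol, with eight of ten between +2.6 kcal/mol and +5.4 kcal/mol; this step, one of those counted, lies inside that span.

With a further step of this class in hand, the reaction energy at ωB97M-V/def2-TZVP is estimated as the one at B3LYP-D3(BJ)/def2-SVP plus 3.7 kcal/mol; 1.7 kcal/mol is the margin, as far as that span reaches from the median; that margin is on the change of level alone.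

This step by the rule: -51.5 kcal/mol plus 3.7 kcal/mol comes to -47.8 kcal/mol, where ωB97M-V/def2-TZVP gives -47.7 kcal/mol, a gap of 0.1 kcal/mol, inside the margin.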